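What sits at the reacting atoms? Look at the drawing, `C[Si-:4](C)[S@@H+:3]c1ccc(C(F)(F)F)cc1>>C[SiH:4](C)[S:3]c1ccc(C(F)(F)F)cc1`: Si4 carries two methyl groups, and S3 carries an aryl ring with a trifluoromethyl group para to the sulfur.

The step drawn here, read from left to right, is a shift of a hydrogen from sulfur to silicon in the Lewis adduct of a silylene with a single thiol molecule, the second half of the insertion into the S-H bond, computed in the gas phase.

How many molecules stand on each side? You have one on the left and one on the right, and the two are isomers, built from the same atoms. What is the molecule on the left? It is `C[Si-:4](C)[SH+:3]c1ccc(C(F)(F)F)cc1`, drawn with a formal negative charge on Si4 and a formal positive charge on S3. Count the bonds at these two atoms and you find three at silicon and three at sulfur, with H3 attached to S3. What is the molecule on the right? It is `C[SiH:4](C)[S:3]c1ccc(C(F)(F)F)cc1`, drawn with formal charges on none of its atoms, and here you count four bonds at silicon and two at sulfur. Which bond is new on the product side? Si4-H3 forms, and H3 is now attached to the silicon. And which bond is gone? S3-H3 breaks, and the sulfur carries a hydrogen on the left side only.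

Everything here is at B3LYP-D3(BJ)/def2-SVP in the gas phase, the geometries and harmonic frequencies too; in this class one molecule becomes another; the two reaction energies told here are taken between the reactant and the product, each at its lowest located minimum, as the product side's energy less the reactant side's; the free energies refer to 298.15 K and to ideal gases at 1 atm each; by the entropy term is meant minus the temperature times the step's change of entropy: plus where entropy falls, minus where it rises. A correction of +1.8 kcal/mol leads from this step's reaction energy of -56.3 kcal/mol in electronic energy to -54.5 kcal/mol in free energy. The entropy term, taken alone, is +1.1 kcal/mol: the number of molecules does not change, so translation stays and most of rotation too; the remaining +0.7 kcal/mol of the correction comes from zero-point energy and thermal enthalpy. For the 17,607 computed steps of whatever class in which one molecule becomes another, the largest with 26 non-hydrogen atoms, the corrections have their median at +0.1 kcal/mol; -1.6 kcal/mol to +3.1 kcal/mol holds four in five; without a class to go by, the rule by the count of molecules gives the estimate: the electronic reaction energy itself, with a margin of 3.0 kcal/mol. Among 141 counted steps of this class the median correction is +1.3 kcal/mol; +0.5 kcal/mol to +2.2 kcal/mol holds four in five; this step's own correction lies inside that range. The class's rule gives a further step's reaction energy in free energy as its electronic reaction energy plus 1.3 kcal/mol, and its margin is 0.9 kcal/mol, and at least four in five of the counted corrections lie that near the median; the margins told here describe the correction's spread, not the reaction energy's accuracy; a class whose margin is over half of its median (0.9 kcal/mol on 1.3 kcal/mol) settles the correction's sign in four cases of five and leaves its size between +0.5 kcal/mol and +2.2 kcal/mol: the sign carries over, the amount does not. Worked on this step, the rule by the count of molecules keeps -56.3 kcal/mol; the calculation has -54.5 kcal/mol; the two lie 1.8 kcal/mol apart, inside the count's margin of 3.0 kcal/mol. With the class's median instead, -56.3 kcal/mol plus 1.3 kcal/mol makes -55.0 kcal/mol, 0.5 kcal/mol away from the computed -54.5 kcal/mol, inside the class's margin of 0.9 kcal/mol; of the two the class's rule lands nearer.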